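`C/[N+:9]([CH2-:2])=[CH:6]/[C:8](C)=O.C[CH:1]=[CH2:5]>>C[N:9]1[CH2:2][CH2:5][C@@H:1](C)[C@H:6]1[C:8](C)=O`

`CC/[CH:6]=[N+:9](/C)[CH2-:2].C[CH:1]=[CH2:5]>>CC[C@H:6]1[N:9](C)[CH2:2][CH2:5][C@H:1]1C`

Each of the two reactions drawn here, read from left to right, is a 1,3-dipolar cycloaddition of an azomethine ylide to an alkene.

In both the acetyl member and the ethyl member the alkene is propene, with its methyl group on C1 and a terminal methylene carbon, C5. Both also share the core of the ylide: N9 bears a methyl group and a formal positive charge, C2 is a methylene end with a formal negative charge, and C6, double-bonded to N9, bears one hydrogen. Two bonds form, C6-C1 and C2-C5, so that each end of the ylide is joined to one alkene carbon. No bond breaks in the drawing: C1-C5 drops to a single bond, and so does the double bond between C6 and N9. The one group that differs stands on C6, an end of the ylide and an atom that gains a bond. The acetyl member has an acetyl group there, attached through its carbonyl carbon C8; the ethyl member has an ethyl group. Each product is a saturated ring of five atoms, a pyrrolidine, running N9, C2, C5, C1, C6. In each product N9 carries no formal charge and keeps its methyl group, while C1 and C6, neighbours in the ring, are both stereocentres as drawn.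

The two barriers have the same kind of zero: the separated molecules; all barriers here are electronic energies in the gas phase; which barrier is the lower is said only for gaps over 1.0 kcal/mol; both levels use one set of geometries, optimised at B3LYP-D3(BJ)/def2-SVP. For the acetyl member the barrier at M06-2X/def2-TZVP is 5.6 kcal/mol, for the ethyl member it is 2.9 kcal/mol: the ethyl member has the lower barrier, by 2.7 kcal/mol. The barriers at ωB97M-V/def2-TZVP are 6.0 kcal/mol for the acetyl member and 3.2 kcal/mol for the ethyl member: the two lie 2.8 kcal/mol apart, and the ethyl member has the lower barrier. The barriers move by +0.4 kcal/mol for the acetyl member and by +0.3 kcal/mol for the ethyl member between M06-2X/def2-TZVP and ωB97M-V/def2-TZVP; with its sign, as the ethyl member's barrier less the acetyl member's, the gap reads -2.7 kcal/mol and then -2.8 kcal/mol: a move of 0.1 kcal/mol. Over 128 counted pairs, made of 141 reactions of this class, barriers move by 0.2 kcal/mol in the median, gaps by 0.2 kcal/mol, each taken without its sign; in eight of ten pairs the gap moves by 0.4 kcal/mol at most; where the gap is called at M06-2X/def2-TZVP, in 89 pairs, the order holds at ωB97M-V/def2-TZVP in 85, turns in none and is too close to call in 4; this pair is one of those counted. Should a further pair of this class come up, what the gap is at M06-2X/def2-TZVP serves as the estimate at ωB97M-V/def2-TZVP, and eight of ten stay within 0.4 kcal/mol of that; a barrier's own median move, 0.2 kcal/mol, does not exceed a gap's 0.2 kcal/mol; how true either level is lies outside these numbers. This pair's own move of the gap, 0.1 kcal/mol, lies within the 0.4 kcal/mol that covers eight cases of ten; the order of the two holds, with the ethyl member the lower at M06-2X/def2-TZVP as at ωB97M-V/def2-TZVP.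

How often such an estimate holds was counted on some computed cases of the class; for further cases it may hold less often.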